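The forecaster could see the structures and the list of bonds that change, and it could see no number of the calculation: no energy, no distance, no bond order. The reaction as drawn is `CO[C:1](=[O:2])[N:4](C)[Si:3](C)(C)C>>CO/[C:1]([O:2][Si:3](C)(C)C)=[N:4]\C`.

The step drawn here, read from left to right, is a 1,3-shift of a silyl group from nitrogen to oxygen.

The drawing settles what must happen to the bonds. Si3 carries three methyl groups, N4 carries one methyl group, and C1 carries a methoxy group. Si3-N4 breaks and Si3-O2 forms, while N4-C1 rises to a double bond and C1-O2 drops to a single bond.

How hard should this passage be? The forecaster pictured silicon passing through a pentacoordinate arrangement. It mistakenly placed N4 and O2 in the apical-like positions of a trigonal bipyramid; both are bonded to C1, so they must take adjacent positions on silicon, not opposite ones. Silicon should tolerate such a transition state well. The lone pairs of the carbonyl oxygen should already lie close to silicon, and little distortion should be needed. The methyl group on N4 would destabilise the reactant, and that should mildly lower the barrier. The forecaster guessed one figure for the barrier from these points.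

How long should the two silicon contacts be at the top? The forecaster expected both to be clearly stretched beyond ordinary single bonds. It reasoned that the contact to O2 would be slightly shorter than the contact to N4, because oxygen is smaller.

What sort of transition state should this be? The forecaster concluded that near-equal stretching of the two bonds would make it central.

Does the calculation find such a passage at all? The optimised structure has a single imaginary frequency of 174i cm-1. The path runs in two stages through a single transition state, with no minimum between them.

What are the distances? On the nitrogen side, the path opens with an Si3-N4 distance of 1.81 Å at the reactant end of the path. Next comes an Si3-N4 distance of 2.06 Å at the transition state. The forecast of 2.12 Å for Si3-N4 was 0.06 Å too long, which counts as a hit.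

On the oxygen side, the optimised structure has an Si3-O2 distance of 1.99 Å. The forecast of 2.05 Å for Si3-O2 was 0.06 Å too long, which counts as a hit.

Where does the charge sit along the way? The charges are IAO charges and the bond orders are of Wiberg's kind, in the IAO basis, at B3LYP-D3(BJ)/def2-SVP. On Si3 the calculation has a charge of 1.20 e on Si3 at the reactant end of the path, then a charge of 1.23 e on Si3 at the transition state. N4 shows a charge of -0.45 e on N4 at the reactant end of the path, then a charge of -0.39 e on N4 at the transition state. For O2 the sequence is a charge of -0.53 e on O2 at the reactant end of the path, then a charge of -0.56 e on O2 at the transition state.

How far have the bonds come? The two silicon contacts show an Si3-O2 bond order of 0.40 and an Si3-N4 bond order of 0.43. Around C1 the values are an N4-C1 bond order of 1.47 and a C1-O2 bond order of 1.27. In terms of progress, Si3-O2 stands at 58% of its change in bond order, and Si3-N4 stands at 45% of its change in bond order. On average the two forming and breaking bonds stand at 52% of their change in bond order, and the computed structure has a synchronicity of 0.88 at the transition state. The blind forecast that the transition state would be central holds: this is a central transition state.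

How high is the step? Barriers are counted from the reactant at its lowest located minimum; unless something else is named they are given in electronic energy, in the gas phase, at ωB97M-V/def2-TZVP//B3LYP-D3(BJ)/def2-SVP. The overall balance of the step is a 9.7 kcal/mol reaction energy in electronic energy between the separate, relaxed molecules of the two sides at ωB97M-V/def2-TZVP//B3LYP-D3(BJ)/def2-SVP in the gas phase. The climb to the saddle point comes out in the calculation as a 21.6 kcal/mol barrier in electronic energy above the reactant at its lowest located minimum at ωB97M-V/def2-TZVP//B3LYP-D3(BJ)/def2-SVP in the gas phase. The blind forecast of 24.0 kcal/mol for the barrier in electronic energy above the reactant at its lowest located minimum at ωB97M-V/def2-TZVP//B3LYP-D3(BJ)/def2-SVP in the gas phase was 2.4 kcal/mol too high.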